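`[CH:6]#[N+:1][CH2-:9].C=CC(=O)[CH:7]=[CH2:2]`

A carbonyl group next to C7 and a positively charged nitrogen, N1, between C6 and C9 frame the reacting atoms of `[CH:6]#[N+:1][CH2-:9].C=CC(=O)[CH:7]=[CH2:2]>>C=CC(=O)[C@@H:7]1[CH2:9][N:1]=[CH:6][CH2:2]1`. One molecule, `[CH:6]#[N+:1][CH2-:9]`, is a nitrile ylide, a chain of three heavy atoms. C6 bears one hydrogen and a triple bond to N1, N1 bears the formal positive charge, and C9 is a methylene end with the formal negative charge. The other molecule, `C=CC(=O)[CH:7]=[CH2:2]`, is a ketone with a vinyl group on each side of its carbonyl carbon. One of these vinyl groups reacts: C7 is its carbon bonded to the carbonyl carbon and bears one hydrogen, and C2 is its terminal methylene carbon. The remaining vinyl group and the carbonyl oxygen stand unchanged on both sides of the arrow. Reading the labels across the arrow gives the changes at the reacting atoms. C6-C2 forms, and C9-C7 forms in the same step, so the two ends of the chain become attached to the two carbons of one double bond. C2-C7 drops to a single bond. The orientation as drawn places the methylene end C9 on the carbon that bears the carbonyl group, and C6 on the terminal carbon C2. The product, `C=CC(=O)[C@H:7]1[CH2:2][CH:6]=[N:1][CH2:9]1`, holds a five-membered ring that runs from C7 through C9, N1, C6 and C2 and back to C7. In that ring N1 is double-bonded to C6, which keeps its one hydrogen, C2 and C9 are methylene carbons, and the formal charges are gone. C7 is now a stereocentre, with the carbonyl group and its vinyl group attached outside the ring. At the saddle point of this step, the carbonyl group is s-cis to the reacting double bond, C2-C7.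

Each number in a solvent rests on single points at the gas-phase geometries, in electronic energy at B3LYP-D3(BJ)/def2-SVP, and is set against the gas phase; the barrier is counted from the complex of the two partners; up to 0.5 kcal/mol counts as about the same. For this step the calculation finds a barrier of 1.6 kcal/mol in the gas phase. In acetonitrile the conductor-like model lowers the barrier by 0.9 kcal/mol and SMD lowers it by 0.6 kcal/mol. In toluene the conductor-like model lowers the barrier by 0.5 kcal/mol and SMD lowers it by 0.3 kcal/mol: both count as about the same as in the gas phase. Between the two solvents in the conductor-like model the barrier differs by 0.4 kcal/mol, which counts as about the same. Charges are IAO charges. The labelled atoms are C6, N1 and C9 of the three-atom chain and C2 and C7 of the reacting vinyl group; at them C6-C2 and C9-C7 form and C2-C7 drops to a single bond. At the transition state the labelled atoms bear 0.11 e less charge, signs aside, than at the reactant end of the path. Of every 100 steps computed alike whose labelled atoms bear over 0.10 e less charge, signs aside, at the transition state, acetonitrile in the conductor-like model lowers the barrier in 31, leaves it about the same in 36 and raises it in 33: this step is one of the 31 with the lower barrier; in SMD acetonitrile lowers this step's barrier.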